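Let us begin with what you can read off the drawing, and here is the whole reaction: `C[N-:6][N+:2]#[C:9]c1ccc([N+](=O)[O-])cc1.OC[C:4]#[CH:7]>>C[n:6]1[n:2][c:9](-c2ccc([N+](=O)[O-])cc2)[c:4](CO)[cH:7]1`. Take the molecule on the left, `C[N-:6][N+:2]#[C:9]c1ccc([N+](=O)[O-])cc1`. N6 carries a methyl group and the formal negative charge. N2 carries the formal positive charge and stands between N6 and C9. C9 is triple-bonded to N2 and carries a nitrophenyl group. Now the other molecule, `OC[C:4]#[CH:7]`. Its triple bond joins C4 and C7, C4 carries a hydroxymethyl group, and C7 carries a hydrogen.

As drawn, from left to right, this step is a 1,3-dipolar cycloaddition of a nitrile imine to an alkyne.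

What has to change? Look at the right-hand side, `C[n:6]1[n:2][c:9](-c2ccc([N+](=O)[O-])cc2)[c:4](CO)[cH:7]1`, which is a five-membered ring with two neighbouring nitrogens. Two bonds form: C9-C4 and N6-C7. So N6 and C9, the outer atoms of the chain N6, N2, C9, each gain a new bond, and N2 gains none. The drawing pairs C9, with its nitrophenyl group, with C4, with its hydroxymethyl group, so these two groups stand on neighbouring ring atoms. C7, with its hydrogen, is bonded to N6, with its methyl group. The triple bonds C9-N2 and C4-C7 of the left-hand side are ring bonds on the right.

You now have the structures, so let us turn to the calculation. For everything that comes, energies are given in electronic energy at B3LYP-D3(BJ)/def2-SVP in the gas phase and a barrier is counted from the complex of the two partners, unless something else is named. The charges are IAO charges and the bond orders are of Wiberg's kind, in the IAO basis. Along the path the bonds change in one stage.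

Where does the transition state lie? The transition state comes at 22% of the stretch of the path in which the bonds change.

How high is it? The calculation gives a barrier of 10.7 kcal/mol above the complex of the two partners, in electronic energy at B3LYP-D3(BJ)/def2-SVP in the gas phase. Beside it stands a barrier of 11.7 kcal/mol above the complex of the two partners, in electronic energy at ωB97M-V/def2-TZVP//B3LYP-D3(BJ)/def2-SVP in the gas phase.

How far have the two forming bonds come at that point? Early or late is judged here by the bond orders: on average the two forming bonds have come 16% of their way at the transition state (early under 40%, late over 60%), which makes it early; the place on the way, in per cent of the stretch, is a second measure.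

And how long are C9-C4 and N6-C7 there? At 22% of the stretch of the path in which the bonds change, the electronic energy at B3LYP-D3(BJ)/def2-SVP in the gas phase is 10.7 kcal/mol above the complex of the two partners, with C9-C4 at 2.37 Å (bond order 0.20), N6-C7 at 2.35 Å (0.21).

Stay with C9-C4 and N6-C7 as you move on along the path: at 74% of that stretch the energy is -42.7 kcal/mol, with C9-C4 at 1.70 Å (bond order 0.97), N6-C7 at 1.73 Å (0.93).

The path goes on beyond the point at 74% of that stretch: the energy there is still 64.2 kcal/mol above the minimum at the product end of the path. For the step as a whole, the computed result is a -106.9 kcal/mol reaction energy between the minima at the two ends of the path, in electronic energy at B3LYP-D3(BJ)/def2-SVP in the gas phase.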